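`C/[N:5]=[CH:1]/[CH:8]=[CH:9]\[O:6][C:4](=O)c1ccccc1`

At the start of the drawing, C4 carries a phenyl ring and a carbonyl oxygen and is bonded to O6. O6 is joined to C9, and C9 is linked through C8 to C1. C1 is double-bonded to N5, and N5 carries a methyl group. Drawn in full, the step is `C/[N:5]=[CH:1]/[CH:8]=[CH:9]\[O:6][C:4](=O)c1ccccc1>>C[N:5](/[CH:1]=[CH:8]\[CH:9]=[O:6])[C:4](=O)c1ccccc1`.

The step drawn here, read from left to right, is a 1,5-shift of an acyl group from oxygen to nitrogen.

N5-C4 forms and O6-C4 breaks. In the drawing, C1-C8 rises to a double bond, C9-O6 rises to a double bond, N5-C1 drops to a single bond and C8-C9 drops to a single bond. The right-hand structure has an amide group at N5 and an aldehyde group at C9.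

The forecaster reasoned that the imine nitrogen N5 would attack C4 as a nucleophile, and that C4 would take on tetrahedral character. It reasoned that O6-C4 would lengthen only afterwards, so N5-C4 should change first. The path should then run in two stages, an addition and then an elimination. The forecaster judged the transition state central, with a neutral imine as the nucleophile and real tetrahedral character at C4. The forecaster inferred the height of the barrier from what acyl transfers with weak nucleophiles should cost.

Now the path itself. Energies are given in electronic energy at B3LYP-D3(BJ)/def2-SVP in the gas phase, unless something else is named, and a barrier is counted from the minimum at the reactant end of the path. By bond order is meant the Wiberg bond order in the IAO basis, by charge the IAO charge.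

Where does the transition state lie? The transition state lies at 37% of the stretch of the path in which the bonds change. The atoms to watch there are N5, C4 and O6: at 37% of the stretch of the path in which the bonds change the electronic energy at B3LYP-D3(BJ)/def2-SVP in the gas phase is 8.4 kcal/mol above the minimum at the reactant end of the path, with N5-C4 at 1.83 Å (bond order 0.47), O6-C4 at 1.55 Å (0.69). The blind forecast that the transition state would be central does not hold: judged by how far the bond changes have come at the transition state, 38% on average (under 40% early, over 60% late), the transition state is early; the per cent of the stretch says where it lies on the way, which is another measure.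

How high is the barrier? The calculation finds a barrier in electronic energy above the minimum at the reactant end of the path at ωB97M-V/def2-TZVP//B3LYP-D3(BJ)/def2-SVP in the gas phase that comes to 9.9 kcal/mol. Beside it stands a barrier in electronic energy above the minimum at the reactant end of the path at B3LYP-D3(BJ)/def2-SVP in the gas phase that comes to 8.4 kcal/mol. The blind forecast of 23.0 kcal/mol for the barrier in electronic energy above the minimum at the reactant end of the path at B3LYP-D3(BJ)/def2-SVP in the gas phase lies 14.6 kcal/mol over the calculated value.

Do N5-C4 and O6-C4 change together or one after the other? N5-C4 reaches half of its change at 39% of the stretch of the path in which the bonds change, and O6-C4 reaches half of its change at 48% of that stretch. The blind forecast that N5-C4 would change before O6-C4 along the path has the numbers leaning for it: they put N5-C4 ahead, though not by enough on every measure for a firm call.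

Now the shape of the path. The forecast that the path would run in two stages does not hold: along the path the bonds change in one stage.

Beyond the transition state the bonds to read are N5-C4 and O6-C4: at 74% of the stretch of the path in which the bonds change the electronic energy at B3LYP-D3(BJ)/def2-SVP in the gas phase is 0.7 kcal/mol below the minimum at the reactant end of the path, with N5-C4 at 1.48 Å (bond order 0.88), O6-C4 at 2.17 Å (0.14).

The point at 74% of that stretch is not the path's end: its energy stands 4.8 kcal/mol above the minimum at the product end of the path. The step has a reaction energy of -5.5 kcal/mol in electronic energy between the minima at the two ends of the path at B3LYP-D3(BJ)/def2-SVP in the gas phase.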